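Read from `[Cl:6][C:8][Cl:5].C[SiH3:4]>>C[SiH2:4][C@@H:8]([Cl:6])[Cl:5]`, two bonds have to be made, C8-Si4 and C8-H4, and one has to be broken, Si4-H4. In `[Cl:6][C:8][Cl:5]`, C8 carries its two chlorine atoms and nothing else. In `C[SiH3:4]`, Si4 carries a methyl group and three hydrogens, and H4 is one of those three. In `C[SiH2:4][CH:8]([Cl:6])[Cl:5]`, C8 carries both chlorines, the former H4 and Si4, while Si4 keeps the methyl group and two hydrogens.

The step drawn here, read from left to right, is an insertion of a singlet carbene into the Si-H bond of a hydrosilane.

The drawing names no height. How high does the saddle point between the two sides stand? And if one saddle point can be quoted in several kinds of energy, which number is meant by the barrier? A convention has to come in here: unless something else is named, an energy here is an electronic energy at ωB97M-V/def2-TZVP on geometries from B3LYP-D3(BJ)/def2-SVP in the gas phase, and a barrier is counted from the separated molecules. The calculation finds a 2.9 kcal/mol barrier in electronic energy above the separated molecules at ωB97M-V/def2-TZVP//B3LYP-D3(BJ)/def2-SVP in the gas phase.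

What happens to that number once vibrations enter? Zero-point energy is the vibrational energy that a molecule retains even in its lowest vibrational state. With this term in place, the computed step has a 3.7 kcal/mol barrier in electronic energy with zero-point energy above the separated molecules at ωB97M-V/def2-TZVP//B3LYP-D3(BJ)/def2-SVP in the gas phase. Going from electronic energy to electronic energy with zero-point energy at B3LYP-D3(BJ)/def2-SVP in the gas phase moves the barrier, counted from the separated molecules, by 0.8 kcal/mol, which counts as about the same.

What does enthalpy make of the same saddle point? The step comes out with a 3.2 kcal/mol barrier in enthalpy above the separated molecules at ωB97M-V/def2-TZVP//B3LYP-D3(BJ)/def2-SVP in the gas phase. Going from electronic energy to enthalpy at B3LYP-D3(BJ)/def2-SVP in the gas phase moves the barrier, counted from the separated molecules, by 0.3 kcal/mol, which counts as about the same.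

And free energy? Here the calculation has a 13.9 kcal/mol barrier in free energy (harmonic, 1 atm) above the separated molecules at ωB97M-V/def2-TZVP//B3LYP-D3(BJ)/def2-SVP in the gas phase. Going from electronic energy to free energy (harmonic, 1 atm) at B3LYP-D3(BJ)/def2-SVP in the gas phase raises the barrier, counted from the separated molecules, by 11.0 kcal/mol.

How the low modes are treated is the next choice. Handled after Grimme, they give a 14.2 kcal/mol barrier in free energy (low modes after Grimme, 1 atm) above the separated molecules at ωB97M-V/def2-TZVP//B3LYP-D3(BJ)/def2-SVP in the gas phase. Going from electronic energy to free energy (low modes after Grimme, 1 atm) at B3LYP-D3(BJ)/def2-SVP in the gas phase raises the barrier, counted from the separated molecules, by 11.3 kcal/mol.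

What remains is the standard state. With the harmonic treatment and the new standard state, the same saddle point stands at a 12.0 kcal/mol barrier in free energy (harmonic, 1 M) above the separated molecules at ωB97M-V/def2-TZVP//B3LYP-D3(BJ)/def2-SVP in the gas phase. Going from electronic energy to free energy (harmonic, 1 M) at B3LYP-D3(BJ)/def2-SVP in the gas phase raises the barrier, counted from the separated molecules, by 9.1 kcal/mol. With the low modes after Grimme and that standard state, the step has a 12.3 kcal/mol barrier in free energy (low modes after Grimme, 1 M) above the separated molecules at ωB97M-V/def2-TZVP//B3LYP-D3(BJ)/def2-SVP in the gas phase. Going from electronic energy to free energy (low modes after Grimme, 1 M) at B3LYP-D3(BJ)/def2-SVP in the gas phase raises the barrier, counted from the separated molecules, by 9.4 kcal/mol.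

Where does the step lead, once C8-Si4 and C8-H4 stand in the product and Si4-H4 is gone?

The path has a reaction energy in electronic energy between the minima at the two ends of the path at B3LYP-D3(BJ)/def2-SVP in the gas phase that comes to -77.4 kcal/mol.

It also has a reaction energy in electronic energy between the minima at the two ends of the path at ωB97M-V/def2-TZVP//B3LYP-D3(BJ)/def2-SVP in the gas phase that comes to -77.0 kcal/mol.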